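Start with the two partners on the board, `CC[N+:9](=[CH2:1])[O-:4]` and `C/[CH:2]=[CH:7]/C1OCCO1`. What sits on the reacting atoms? In the first, C1 is a methylene end, N9 carries an ethyl group and a formal positive charge, and O4 carries the formal negative charge. In the second, C2 bears a methyl group, and C7 bears a five-membered ring with two oxygen atoms. Now write the step out in full: `CC[N+:9](=[CH2:1])[O-:4].C/[CH:2]=[CH:7]/C1OCCO1>>CC[N:9]1[CH2:1][C@H:7](C2OCCO2)[C@@H:2](C)[O:4]1`. As drawn, from left to right, this step is a 1,3-dipolar cycloaddition of a nitrone to an alkene. Two bonds form, C1-C7 and O4-C2, and a new ring of five atoms closes around N9. The double bonds C1-N9 and C7-C2 each drop to a single bond.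

What would you guess from these structures alone? The forecaster reasoned that neither alkene substituent was strongly electron-withdrawing or donating. It expected no activated alkene and no strong frontier orbital match. A disubstituted alkene should also have a higher barrier than a terminal one. The forecaster reasoned that converting the alkene pi bond and the formal double bond of the nitrone into two new sigma bonds should be strongly exothermic. It expected the oxygen-carbon bond, which it mistook for a weak one (the weak bond in the new ring is the nitrogen-oxygen bond), and the lost stabilisation of the dipole to temper that.

So how high is the climb? What follows is electronic energy at ωB97M-V/def2-TZVP on geometries from B3LYP-D3(BJ)/def2-SVP in the gas phase, with each barrier counted from the separated molecules, wherever nothing else is named. The calculation arrives at a barrier of 8.7 kcal/mol at ωB97M-V/def2-TZVP//B3LYP-D3(BJ)/def2-SVP in the gas phase, in electronic energy, above the separated molecules. The blind forecast of 15.0 kcal/mol for the barrier in electronic energy above the separated molecules at ωB97M-V/def2-TZVP//B3LYP-D3(BJ)/def2-SVP in the gas phase lies 6.3 kcal/mol over the calculated value.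

Now you can change the kind of energy while the saddle point stays put. What does zero-point energy do? It brings you to a barrier of 9.9 kcal/mol at ωB97M-V/def2-TZVP//B3LYP-D3(BJ)/def2-SVP in the gas phase, in electronic energy with zero-point energy, above the separated molecules. Turn to enthalpy: the barrier, counted from the separated molecules, moves by 0.7 kcal/mol when enthalpy takes the place of electronic energy at B3LYP-D3(BJ)/def2-SVP in the gas phase: the two values count as about the same. That corresponds to a barrier of 9.4 kcal/mol at ωB97M-V/def2-TZVP//B3LYP-D3(BJ)/def2-SVP in the gas phase, in enthalpy, above the separated molecules. And free energy? Here the barrier, counted from the separated molecules, rises by 14.2 kcal/mol when free energy (harmonic, 1 atm) takes the place of electronic energy at B3LYP-D3(BJ)/def2-SVP in the gas phase. The saddle point then stands at a barrier of 22.9 kcal/mol at ωB97M-V/def2-TZVP//B3LYP-D3(BJ)/def2-SVP in the gas phase, in free energy (harmonic, 1 atm), above the separated molecules.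

The treatment of low modes after Grimme gives each vibration an entropy between that of a harmonic oscillator and that of a free rotor, closer to the rotor the softer the vibration, while zero-point energy and enthalpy stay harmonic. With that treatment you get a barrier of 23.6 kcal/mol at ωB97M-V/def2-TZVP//B3LYP-D3(BJ)/def2-SVP in the gas phase, in free energy (low modes after Grimme, 1 atm), above the separated molecules. Change the standard state, and the harmonic treatment yields a barrier of 21.0 kcal/mol at ωB97M-V/def2-TZVP//B3LYP-D3(BJ)/def2-SVP in the gas phase, in free energy (harmonic, 1 M), above the separated molecules. Keep that standard state with the low-mode treatment, and you arrive at a barrier of 21.7 kcal/mol at ωB97M-V/def2-TZVP//B3LYP-D3(BJ)/def2-SVP in the gas phase, in free energy (low modes after Grimme, 1 M), above the separated molecules.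

Where does the step lead? The path ends with a reaction energy of -30.3 kcal/mol at ωB97M-V/def2-TZVP//B3LYP-D3(BJ)/def2-SVP in the gas phase, in electronic energy, between the minima at the two ends of the path. The geometry method yields a reaction energy of -24.5 kcal/mol at B3LYP-D3(BJ)/def2-SVP in the gas phase, in electronic energy, between the minima at the two ends of the path. The separated molecules show a reaction energy of -37.4 kcal/mol at ωB97M-V/def2-TZVP//B3LYP-D3(BJ)/def2-SVP in the gas phase, in electronic energy, between the separate, relaxed molecules of the two sides. The blind forecast of -26.0 kcal/mol for the reaction energy in electronic energy between the separate, relaxed molecules of the two sides at ωB97M-V/def2-TZVP//B3LYP-D3(BJ)/def2-SVP in the gas phase lies 11.4 kcal/mol over the calculated value.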